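A: The forecaster could see the structures, the bonds that change, the level and the medium, and it could see no number of the calculation.

B: What is drawn?

A: The step as drawn runs `C[C:4](=[O:5])/[CH:2]=[C:3](/c1cccc(F)c1)[CH3:1]>>C/[C:4]([OH:5])=[CH:2]/[C:3](c1cccc(F)c1)=[CH2:1]`.

B: Give it a name.

A: As drawn, from left to right, this step is a [1,5] sigmatropic shift of hydrogen from a methyl group, cis to the carbonyl group, to the oxygen of an enone or enal, giving a dienol.

B: Read the atoms off for me.

A: The methyl carbon C1 is bonded to C3, which also bears the fluorophenyl group. C3 is double-bonded to C2. C2 is joined to the carbonyl carbon C4, and C4 carries O5 and a second methyl group. H1 leaves C1 and ends on O5, so H1-C1 breaks and H1-O5 forms. In the drawing, C1-C3 rises to a double bond, C3-C2 drops to a single bond, C2-C4 rises to a double bond and C4-O5 drops to a single bond.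

B: What did the forecaster make of the cost?

A: The forecaster reasoned that the hydrogen had to be shared between two centres held apart by a rigid unsaturated backbone. It reasoned that the methyl carbon-hydrogen bond being broken was strong, and it mistook that bond for an unactivated one, though it is allylic, at the γ position of the enone. The forecaster concluded that the shift would be costly.

B: And the look of the transition state?

A: The forecaster reasoned that the dienol lacked the stabilisation of the ketone. It expected a clearly uphill step. The forecaster concluded that an uphill step would put the transition state toward the product side, and so it expected a late one. It pictured the hydrogen closer to oxygen than to carbon. It expected H1-C1 to be stretched beyond a normal bond and H1-O5 to be moderately longer than a normal hydroxyl bond.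

B: Now the calculation. What are its terms?

A: Unless something else is named, an energy here is an electronic energy at ωB97X-D/def2-TZVP on geometries from B3LYP-D3(BJ)/def2-SVP in the gas phase and a barrier is counted from the reactant at its lowest located minimum.

B: How high is the barrier?

A: The calculation comes to a 29.1 kcal/mol barrier above the reactant at its lowest located minimum, in electronic energy at ωB97X-D/def2-TZVP//B3LYP-D3(BJ)/def2-SVP in the gas phase. The blind forecast of 38.0 kcal/mol for the barrier in electronic energy above the reactant at its lowest located minimum at ωB97X-D/def2-TZVP//B3LYP-D3(BJ)/def2-SVP in the gas phase was 8.9 kcal/mol too high.

B: And the energy of the dienol?

A: For the whole step the computed figure is a reaction energy that comes to 9.9 kcal/mol between the reactant and the product, each at its lowest located minimum, in electronic energy at ωB97X-D/def2-TZVP//B3LYP-D3(BJ)/def2-SVP in the gas phase.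

B: Where does H1 stand on its way across?

A: Start at the carbon side. The reactant has an H1-C1 distance of 1.09 Å at the reactant end of the path. The optimised transition state has an H1-C1 distance of 1.39 Å at the transition state. The forecast of 1.42 Å for H1-C1 was 0.03 Å too long, which counts as a hit.

B: The oxygen side?

A: The same structure has an H1-O5 distance of 1.24 Å. The forecast of 1.20 Å for H1-O5 was 0.04 Å too short, which counts as a hit. The dienol has an H1-O5 distance of 0.97 Å at the product end of the path.

B: What does the motion over the top look like?

A: The mode carrying the hydrogen is a single imaginary frequency of 1776i cm-1. Along the path the bonds change in one stage. H1-C1 makes up 47% of the stretching of the two forming and breaking bonds in the imaginary mode, and H1-O5 makes up 53% of the stretching of the two forming and breaking bonds in the imaginary mode.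

B: What about the electrons? Take the bonds of the backbone.

A: The charges are IAO charges and the bond orders are of Wiberg's kind, in the IAO basis, at B3LYP-D3(BJ)/def2-SVP. The carbon frame has C1-C3 with a bond order of 1.34 at the transition state and C3-C2 with a bond order of 1.36. Beside them stand C2-C4 with a bond order of 1.36 and C4-O5 with a bond order of 1.41.

B: And the charges on the three atoms around the moving hydrogen?

A: The hydrogen itself goes from H1 with a charge of 0.17 e at the reactant end of the path to H1 with a charge of 0.27 e at the transition state. The carbon it leaves goes from C1 with a charge of -0.41 e at the reactant end of the path to C1 with a charge of -0.46 e at the transition state. The oxygen goes from O5 with a charge of -0.42 e at the reactant end of the path to O5 with a charge of -0.43 e at the transition state.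

B: How far have the hydrogen's two bonds come?

A: The orders there are H1-C1 with a bond order of 0.43 and H1-O5 with a bond order of 0.42. H1-C1 has made 55% of its change in bond order, and H1-O5 has made 51% of its change in bond order. The two forming and breaking bonds have made 53% of their change in bond order on average. At the transition state, H1-C1 and H1-O5 are about equally far along.

B: Where along the path does that put the structure?

A: On its position, the blind forecast that the transition state would be late does not hold: the saddle point is central.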